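`COC(=O)[CH:4]=[N+:7]=[N-:6].CS[CH:9]=[CH2:8]`

Two bonds have to be made: C4-C8 forms and N6-C9 forms. The partners are the diazo ester `COC(=O)C=[N+]=[N-]` and the vinyl sulfide `C=CSC`; with labels the step is `COC(=O)[CH:4]=[N+:7]=[N-:6].CS[CH:9]=[CH2:8]>>COC(=O)[C@H:4]1[N:7]=[N:6][C@H:9](SC)[CH2:8]1`. C4 carries the ester group and is joined to N7, which is joined to the terminal N6. C9 carries the methylthio group, and C8 is the methylene end of the alkene. In the drawn structures C4-N7 drops to a single bond and C8-C9 drops to a single bond, while no bond breaks. The product `COC(=O)[C@@H]1C[C@@H](SC)N=N1` holds a ring of five atoms made of two nitrogens and three carbons. At the saddle point the reacting atoms form a ring of five atoms, with the ester carbonyl group s-trans to the reacting C4-N7 double bond.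

How high is the barrier of this step? Which kind of energy is meant by that word, and from which starting point is it counted? A convention is needed here: unless something else is named, an energy here is an electronic energy at ωB97M-V/def2-TZVP on geometries from B3LYP-D3(BJ)/def2-SVP in the gas phase, and a barrier is counted from the separated molecules. Under this convention the calculation gives a barrier in electronic energy above the separated molecules at ωB97M-V/def2-TZVP//B3LYP-D3(BJ)/def2-SVP in the gas phase that comes to 18.8 kcal/mol.

The kinds of energy are now taken in turn for the same saddle point. Zero-point energy is the vibrational energy that a molecule keeps even in its ground vibrational state. With that term included, the step has a barrier in electronic energy with zero-point energy above the separated molecules at ωB97M-V/def2-TZVP//B3LYP-D3(BJ)/def2-SVP in the gas phase that comes to 20.3 kcal/mol. Next comes the thermal step, which yields a barrier in enthalpy above the separated molecules at ωB97M-V/def2-TZVP//B3LYP-D3(BJ)/def2-SVP in the gas phase that comes to 19.7 kcal/mol. What does the free energy make of this? The computed value is a barrier in free energy (harmonic, 1 atm) above the separated molecules at ωB97M-V/def2-TZVP//B3LYP-D3(BJ)/def2-SVP in the gas phase that comes to 32.9 kcal/mol. On the geometry level itself, going from electronic energy to free energy (harmonic, 1 atm) at B3LYP-D3(BJ)/def2-SVP in the gas phase raises the barrier, counted from the separated molecules, by 14.0 kcal/mol. The soft vibrations can be handled in another way, and the result is a barrier in free energy (low modes after Grimme, 1 atm) above the separated molecules at ωB97M-V/def2-TZVP//B3LYP-D3(BJ)/def2-SVP in the gas phase that comes to 33.7 kcal/mol. The standard state is a further setting of the same quantity; with it changed, the step shows a barrier in free energy (low modes after Grimme, 1 M) above the separated molecules at ωB97M-V/def2-TZVP//B3LYP-D3(BJ)/def2-SVP in the gas phase that comes to 31.8 kcal/mol.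

The starting point of the count remains. The two partners can form a complex, and this complex is a zero of its own. Counted from there, the saddle point has a barrier in electronic energy above the complex of the two partners at ωB97M-V/def2-TZVP//B3LYP-D3(BJ)/def2-SVP in the gas phase that comes to 23.7 kcal/mol. In free energy the same zero leads to a barrier in free energy (harmonic, 1 atm) above the complex of the two partners at ωB97M-V/def2-TZVP//B3LYP-D3(BJ)/def2-SVP in the gas phase that comes to 26.5 kcal/mol. How far apart do the two zeros lie on the geometry level? There, counted from the complex of the two partners the barrier in electronic energy at B3LYP-D3(BJ)/def2-SVP in the gas phase is 6.9 kcal/mol higher than counted from the separated molecules. The depth of the complex is no sharp number here: in a double-zeta basis close partners borrow each other's basis functions, and that lowers both the complex and the transition state by a few kcal/mol against the separated molecules.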